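How high is the barrier of the step `c1cncc(S[C:7]([O:8][CH2:3][CH:9]=[CH2:4])=[S:5])c1>>c1cncc(S[C:7](=[O:8])[S:5][CH2:4][CH:9]=[CH2:3])c1`, and what exactly does that number count?

In the reactant, C7 carries three heteroatoms: the thione sulfur S5, the oxygen O8 and a second sulfur that bears the pyridine ring. O8 holds the allyl chain through C3, and that chain runs on through C9 to the terminal alkene carbon C4. The allyl chain has no substituents.

As drawn, from left to right, this step is a concerted [3,3] rearrangement of an O-allylic thiono compound to the S-allylic thiolo compound.

The S5-C4 bond forms and the O8-C3 bond breaks. In the same step C7-O8 rises to a double bond, S5-C7 drops to a single bond, C3-C9 rises to a double bond and C9-C4 drops to a single bond. At the transition state the six atoms C3, O8, C7, S5, C4 and C9 form a ring in a boat shape.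

From the structures alone, the boat path would be expected to lie above a chair path. The forecaster reasoned that the sulfur bearing the pyridine ring should stabilise negative charge on the fragment around C7. It thought that the pyridine nitrogen would pull density further and that this should lower the barrier. The forecaster reasoned that a strong carbonyl bond would drive the step, with a carbon-sulfur double bond and a carbon-oxygen single bond traded for a carbon-oxygen double bond and a carbon-sulfur single bond. It concluded that the step should release energy.

For the figures that answer the question, the level is ωB97M-V/def2-TZVP//B3LYP-D3(BJ)/def2-SVP in the gas phase and the energies are given in electronic energy, unless something else is named; a barrier is counted from the reactant at its lowest located minimum. The calculation gives a barrier in electronic energy above the reactant at its lowest located minimum at ωB97M-V/def2-TZVP//B3LYP-D3(BJ)/def2-SVP in the gas phase that comes to 30.3 kcal/mol. The blind forecast of 28.0 kcal/mol for the barrier in electronic energy above the reactant at its lowest located minimum at ωB97M-V/def2-TZVP//B3LYP-D3(BJ)/def2-SVP in the gas phase came out 2.3 kcal/mol too low.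

The first correction brings a barrier in electronic energy with zero-point energy above the reactant at its lowest located minimum at ωB97M-V/def2-TZVP//B3LYP-D3(BJ)/def2-SVP in the gas phase that comes to 29.0 kcal/mol. The next kind of energy brings a barrier in enthalpy above the reactant at its lowest located minimum at ωB97M-V/def2-TZVP//B3LYP-D3(BJ)/def2-SVP in the gas phase that comes to 28.8 kcal/mol. Then comes a barrier in free energy (harmonic, 1 atm) above the reactant at its lowest located minimum at ωB97M-V/def2-TZVP//B3LYP-D3(BJ)/def2-SVP in the gas phase that comes to 29.4 kcal/mol. Going from electronic energy to free energy (harmonic, 1 atm) at B3LYP-D3(BJ)/def2-SVP in the gas phase moves the barrier, counted from the reactant at its lowest located minimum, by 0.9 kcal/mol, which counts as about the same. The treatment of the low modes gives a barrier in free energy (low modes after Grimme, 1 atm) above the reactant at its lowest located minimum at ωB97M-V/def2-TZVP//B3LYP-D3(BJ)/def2-SVP in the gas phase that comes to 29.4 kcal/mol.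

The standard state of a free energy for a dissolved species is the reference concentration at which that free energy is quoted. With that reference the harmonic treatment stands at a barrier in free energy (harmonic, 1 M) above the reactant at its lowest located minimum at ωB97M-V/def2-TZVP//B3LYP-D3(BJ)/def2-SVP in the gas phase that comes to 29.4 kcal/mol. The low-mode treatment stands at a barrier in free energy (low modes after Grimme, 1 M) above the reactant at its lowest located minimum at ωB97M-V/def2-TZVP//B3LYP-D3(BJ)/def2-SVP in the gas phase that comes to 29.4 kcal/mol.

A second starting point for the count yields a barrier in electronic energy above the minimum at the reactant end of the path at ωB97M-V/def2-TZVP//B3LYP-D3(BJ)/def2-SVP in the gas phase that comes to 28.7 kcal/mol.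

That leaves the place where the step leads. The step has a -13.7 kcal/mol reaction energy in electronic energy between the separate, relaxed molecules of the two sides at ωB97M-V/def2-TZVP//B3LYP-D3(BJ)/def2-SVP in the gas phase. On the overall energy change, the blind forecast of -13.0 kcal/mol for the reaction energy in electronic energy between the separate, relaxed molecules of the two sides at ωB97M-V/def2-TZVP//B3LYP-D3(BJ)/def2-SVP in the gas phase came out 0.7 kcal/mol too high, which counts as a hit. The path shows a -15.2 kcal/mol reaction energy in electronic energy between the minima at the two ends of the path at ωB97M-V/def2-TZVP//B3LYP-D3(BJ)/def2-SVP in the gas phase. The calculation also has a -13.9 kcal/mol reaction energy in electronic energy between the minima at the two ends of the path at B3LYP-D3(BJ)/def2-SVP in the gas phase.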